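A methoxy group and a carbodiimide unit share one methylene carbon in the reactant of this rearrangement: `C[O:4][CH2:2][N:6]=[C:5]=N>>[H]/N=[C:5](\[N:6]=[CH2:2])[O:4]C`. In this step a carbon-oxygen bond forms, a carbon-oxygen bond breaks, a carbon-nitrogen single bond becomes a double bond and a carbon-nitrogen double bond becomes a single bond; the steps of its class, steps that start from one molecule, taken from a public data set and computed anew, all share this pattern of bonds between the same elements. For the class it counts which bonds change and which of them share an atom, nothing else in the molecule; no member has more than 9 non-hydrogen atoms. The reactant is an open chain. Its oxygen O4 carries the methyl group and is bonded to the methylene carbon C2, which bears two hydrogens. C2 is bonded in turn to N6, a nitrogen of the carbodiimide unit. The central carbon of that unit, C5, has double bonds to N6 and to the terminal nitrogen, and the terminal nitrogen bears one hydrogen. In the chain, two atoms, C2 and N6, stand between O4 and C5. The O4-C5 bond forms and the C2-O4 bond breaks, while N6-C5 drops to a single bond and C2-N6 rises to a double bond. At the saddle point the reacting atoms O4, C2, N6 and C5 form a ring of four atoms. New in the product are the methoxy group on C5 and the methylene end C2, which now bears its two hydrogens and N6. Both barriers count from the minimum at the reactant end of the path, at B3LYP-D3(BJ)/def2-SVP in the gas phase, with geometries and harmonic frequencies of that level; in this class one molecule passes through the saddle point. The zero-point energy is the vibrational energy left at absolute zero; the saddle point's share less the starting point's is added to the electronic barrier. A correction of -1.3 kcal/mol leads from this step's barrier of 50.3 kcal/mol in electronic energy to 49.0 kcal/mol with zero-point energy. In the 66 steps counted for this class the median correction is -2.2 kcal/mol, four in five from -2.8 kcal/mol to -1.3 kcal/mol; this step's correction lies at the upper end of that range. A margin of 0.9 kcal/mol around the electronic barrier less 2.2 kcal/mol took in at least four in five of these steps: keep it for a further step. 50.3 kcal/mol less 2.2 kcal/mol leaves 48.1 kcal/mol; computed: 49.0 kcal/mol; the gap, 0.9 kcal/mol, lies inside the margin.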